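`CC(=O)[N-:2][N+:1](C)=[CH2:6].C[C:3](C#N)=[CH2:9]`

Two bonds have to be made in this step, C6-C9 and N2-C3, and none is broken. The reactants are `CC(=O)[N-:2][N+:1](C)=[CH2:6]` and `C[C:3](C#N)=[CH2:9]`. In the former, the methylene carbon C6 is doubly bonded to the cationic nitrogen N1, which bears a methyl group and is joined to the anionic, acetyl-bearing nitrogen N2. In the latter, the methylene carbon C9 is doubly bonded to C3, which carries a methyl and a cyano group. As the ring closes, C6-N1 drops to a single bond, and C9-C3 drops to a single bond as well. The product `CC(=O)[N:2]1[N:1](C)[CH2:6][CH2:9][C@:3]1(C)C#N` is a five-membered ring holding both nitrogens, with C3 as a quaternary stereocentre next to N2.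

The saddle point located for this step has the endo shape, and it was optimised, like the minima on both sides, at B3LYP-D3(BJ)/def2-SVP in the gas phase. The remaining levels enter as single points on those structures. How high is the barrier, and by how much does the number differ between the levels applied to this case? As a convention for what comes next, energies are given in electronic energy at B3LYP-D3(BJ)/def2-SVP in the gas phase, unless something else is named, and a barrier is counted from the separated molecules.

The shifts come before the absolute values. Within the same basis set, going from B3LYP-D3(BJ)/def2-SVP to B3LYP/def2-SVP//B3LYP-D3(BJ)/def2-SVP, in electronic energy in the gas phase, raises the barrier, counted from the separated molecules, by 10.3 kcal/mol. With the dispersion-corrected method kept, going from B3LYP-D3(BJ)/def2-SVP to B3LYP-D3(BJ)/def2-TZVP//B3LYP-D3(BJ)/def2-SVP, in electronic energy in the gas phase, raises the barrier, counted from the separated molecules, by 4.9 kcal/mol. Turning to a different method, going from B3LYP-D3(BJ)/def2-SVP to M06-2X/def2-TZVP//B3LYP-D3(BJ)/def2-SVP, in electronic energy in the gas phase, raises the barrier, counted from the separated molecules, by 7.1 kcal/mol. For the last method two single points are available: going from B3LYP-D3(BJ)/def2-SVP to ωB97X-D/def2-SVP//B3LYP-D3(BJ)/def2-SVP, in electronic energy in the gas phase, raises the barrier, counted from the separated molecules, by 2.8 kcal/mol. In its other basis set, going from B3LYP-D3(BJ)/def2-SVP to ωB97X-D/def2-TZVP//B3LYP-D3(BJ)/def2-SVP, in electronic energy in the gas phase, raises the barrier, counted from the separated molecules, by 7.1 kcal/mol.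

What these shifts mean for the quoted barrier of this cycloaddition is seen from the values side by side: with the saddle point and the minima on both sides kept as optimised at B3LYP-D3(BJ)/def2-SVP, the barrier in electronic energy above the separated molecules in the gas phase comes to 1.8 kcal/mol at B3LYP-D3(BJ)/def2-SVP, 12.1 kcal/mol at B3LYP/def2-SVP, 6.8 kcal/mol at B3LYP-D3(BJ)/def2-TZVP, 9.0 kcal/mol at M06-2X/def2-TZVP, 4.6 kcal/mol at ωB97X-D/def2-SVP and 8.9 kcal/mol at ωB97X-D/def2-TZVP.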